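The bonds to be made in `CC(C)(C)[N:2]=[N+:3]=[N-:5].FC(F)(F)[C:6]#[CH:1]>>CC(C)(C)[n:2]1[n:3][n:5][cH:1][c:6]1C(F)(F)F` are N2-C6 and N5-C1, and no bond has to be broken. N3-N5 and C6-C1 stay in place and give up bond order. The azide `CC(C)(C)[N:2]=[N+:3]=[N-:5]` brings a chain of three nitrogens: N2 carries the tert-butyl group, N3 is the middle atom with a formal positive charge, and N5 is the terminal atom with a formal negative charge. The alkyne `[CH:1]#[C:6]C(F)(F)F` brings two carbons joined by a triple bond: C6 carries the trifluoromethyl group and C1 carries a hydrogen. Which end meets which? The drawn product answers: N2, the substituted end of the azide, bonds to C6, the substituted end of the alkyne, and N5, the bare end, bonds to C1. These new links join both ends of the nitrogen chain to both ends of the carbon unit, so a five-membered ring of three nitrogens and two carbons closes in `CC(C)(C)[n:2]1[n:3][n:5][cH:1][c:6]1C(F)(F)F`. Walking round that ring from N2 passes N3, N5, C1 and C6, and the next atom is N2 again. Each substituent stays on its atom, so the tert-butyl group and the trifluoromethyl group stand on neighbouring ring atoms. C1 keeps its hydrogen and has N5 as a new neighbour. The formal charges on N3 and N5 are gone in the product, which is drawn as a neutral ring. No atom leaves: the product holds every atom of the azide and the alkyne. The step runs from the complex of the two partners over one saddle point to this ring. How high is that saddle point?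

Energies are electronic, at B3LYP-D3(BJ)/def2-SVP; the barrier is counted from the complex of the two partners; each number in a solvent rests on single points at the gas-phase geometries and is set against the gas phase; 0.5 kcal/mol or less counts as about the same. For the step that makes N2-C6 and N5-C1, the calculation finds a barrier of 16.6 kcal/mol in the gas phase. In acetonitrile the conductor-like model raises the barrier by 0.9 kcal/mol and SMD raises it by 0.5 kcal/mol: the second counts as about the same as in the gas phase. In toluene the conductor-like model raises the barrier by 0.5 kcal/mol and SMD leaves it unchanged to the tenth of a kcal/mol: both count as about the same as in the gas phase. In the conductor-like model the barrier comes out about the same in acetonitrile and in toluene: 0.4 kcal/mol apart. By charge is meant the IAO charge. The labelled atoms are N2, N3 and N5 of the azide and C6 and C1 of the alkyne, and at them N2-C6 and N5-C1 form and N3-N5 and C6-C1 give up bond order. Signs aside, the labelled atoms bear 0.23 e less charge at the transition state than at the reactant end of the path. Take 100 steps computed alike whose labelled atoms bear over 0.10 e less charge, signs aside, at the transition state: acetonitrile in the conductor-like model lowers the barrier in 31 of them, leaves it about the same in 38 and raises it in 31; this step is among the 31 with the higher barrier; in SMD acetonitrile leaves this step's barrier about the same.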